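`Cl/C=C(Cl)/[CH:6]=[CH:7]\[CH:2]=[CH:3]/[CH3:5]`

I read the drawing first. C5 is the methyl carbon at one end of the chain, and H5 is one of its hydrogens. C5 is bonded to C3. C3 is double-bonded to C2. C2 is joined by a single bond to C7. C7 is double-bonded to C6. C6 carries one hydrogen and the dichlorovinyl group, and that group holds both chlorines. The methyl group sits at one end and the chlorinated group at the other. Here is the step: `Cl/C=C(Cl)/[CH:6]=[CH:7]\[CH:2]=[CH:3]/[CH3:5]>>Cl/C=C(\Cl)[CH2:6]/[CH:7]=[CH:2]\[CH:3]=[CH2:5]`. As drawn, from left to right, this step is a [1,5]-sigmatropic hydrogen shift.

Now the bonds. H5-C5 breaks. H5-C6 forms. C5-C3 rises to a double bond. C3-C2 drops to a single bond. C2-C7 rises to a double bond. C7-C6 drops to a single bond. In the drawn product C5 is a methylene end, and C6 is a saturated carbon bearing the former H5 and the dichlorovinyl group.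

The forecaster reasoned that H5 would be handed across in one cyclic movement of electrons. It reasoned that no intermediate could form. It expected a single smooth stage. The forecaster thought that the new saturated C6 would interrupt the conjugation of the chain with the chlorinated double bond. It expected that loss to make the step uphill and to push the barrier higher. The forecaster expected H5-C5 and H5-C6 to change together because one hydrogen would stand between two carbons of similar character. It expected H5 to sit roughly midway at a central transition state.

I turn to the path. Energies come in now: barriers are counted from the minimum at the reactant end of the path; unless something else is named they are given in electronic energy, in the gas phase, at B3LYP-D3(BJ)/def2-SVP. Bond orders are Wiberg bond orders in the IAO basis. The atoms to watch are H5, C5 and C6. At 7% of the stretch of the path in which the bonds change the electronic energy at B3LYP-D3(BJ)/def2-SVP in the gas phase is 17.9 kcal/mol above the minimum at the reactant end of the path, with H5-C6 at 2.03 Å (bond order 0.05), H5-C5 at 1.11 Å (0.89).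

Where does the transition state lie? The transition state lies at 52% of the stretch of the path in which the bonds change. The blind forecast that the transition state would be central holds: judged by how far the bond changes have come at the transition state, 49% on average (under 40% early, over 60% late), the transition state is central; the per cent of the stretch says where it lies on the way, which is another measure.

How high is the barrier? The calculation gives a barrier of 38.0 kcal/mol in electronic energy above the minimum at the reactant end of the path at ωB97M-V/def2-TZVP//B3LYP-D3(BJ)/def2-SVP in the gas phase. Beside it stands a barrier of 35.2 kcal/mol in electronic energy above the minimum at the reactant end of the path at B3LYP-D3(BJ)/def2-SVP in the gas phase. The blind forecast of 37.0 kcal/mol for the barrier in electronic energy above the minimum at the reactant end of the path at B3LYP-D3(BJ)/def2-SVP in the gas phase lies 1.8 kcal/mol over the calculated value and counts as a hit.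

Do H5-C5 and H5-C6 change together or one after the other? The blind forecast that the two bonds would change together along the path holds: along the path H5-C5 and H5-C6 change together.

Now the shape of the path. The forecast that the path would run in one stage holds: the path has a single stage.

I return to C5 and C6. At 96% of the stretch of the path in which the bonds change the electronic energy at B3LYP-D3(BJ)/def2-SVP in the gas phase is 16.5 kcal/mol above the minimum at the reactant end of the path, with H5-C6 at 1.11 Å (bond order 0.86), H5-C5 at 2.01 Å (0.05). At 96% of that stretch the path is not yet at its end: the energy there lies 12.4 kcal/mol above the minimum at the product end of the path. The calculation finds a reaction energy of 4.1 kcal/mol in electronic energy between the minima at the two ends of the path at B3LYP-D3(BJ)/def2-SVP in the gas phase.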